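Let us begin at the reactant end of the path, before any bond has started to change. The whole step stands in front of you as `O=[C:1]1[O:9][CH2:2][C@@H:3]1C(F)(F)F>>O=[C:1]=[CH:3]C(F)(F)F.[O:9]=[CH2:2]`. The step drawn here, read from left to right, is a [2+2] cycloreversion of a beta-lactone to a ketene and a carbonyl compound.

Take the reactant `O=[C:1]1[O:9][CH2:2][C@@H:3]1C(F)(F)F` and read it slowly. It holds a four-membered ring. What are the members of that ring? Walk round it and you meet C1, O9, C2 and C3, and from C3 you are back at C1. C1 is the carbonyl carbon: it carries a doubly bonded oxygen outside the ring and has no hydrogen. O9 is the ring oxygen, bonded to C1 and C2 and to nothing else. C2 is a methylene carbon with two hydrogens. C3 carries one hydrogen and a trifluoromethyl group, and as drawn it is a stereocentre.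

What sits on these atoms, then, besides hydrogen? The carbonyl oxygen stands on C1, and the trifluoromethyl group stands on C3. Neither C2 nor O9 carries any such group.

Now, which bonds have to change? Compare the two sides of the reaction atom by atom. C3-C2 breaks. O9-C1 breaks. These two bonds share no atom. Does any new bond appear between atoms that were apart in the reactant? None does. The two remaining bonds of the ring stay in place and change their order. C3-C1 rises to a double bond. C2-O9 rises to a double bond.

And what comes out at the other end? One fragment holds C1 and C3. C1 keeps its carbonyl oxygen and now has two double bonds, one to that oxygen and one to C3, while C3 keeps its hydrogen and its trifluoromethyl group. That fragment is the ketene `O=C=CC(F)(F)F`. The other fragment holds C2 and O9, with the two hydrogens still on C2. That is formaldehyde, `C=O`, the carbonyl compound of this step. One molecule goes in, and two molecules come out.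

At B3LYP-D3(BJ)/def2-SVP in the gas phase: electronic energies, counted from the minimum at the reactant end of the path; a bond's progress is the share made of its change in Wiberg bond order between the path's two ends. The step has a barrier of 56.7 kcal/mol and a reaction energy of +29.1 kcal/mol. The saddle point in numbers: C3-C2 2.33 Å (bond order 0.34) and O9-C1 1.71 Å (bond order 0.51). On the mean the two breaking bonds have come 60% of their way at the saddle point; the 143 steps of its class computed alike show a median of 62%, eight of ten between 55% and 68%: this step lies inside that span. Up to a reaction energy of +25.4 kcal/mol, their median, these steps make up the less uphill half, with saddle points at a median of 57%; the other half at 65%: in this class the bonds have come less far at the saddle points of the less uphill steps; this step is of the more uphill half. Taken class by class, 87 classes computed alike: the classes' saddle points lie at a median of 27% in the third with the most downhill median reaction energies (-107.9 kcal/mol to -31.5 kcal/mol), 39% in the middle third, 51% in the third at the uphill end (-9.5 kcal/mol to +39.7 kcal/mol); this step's class, at +25.4 kcal/mol, belongs to the last third; for related steps textbooks know this direction, the more downhill the earlier the saddle point, as the Hammond postulate. Eight of ten or more of the steps of this step's class keep within 7 points of its median; allow for as much on a next step of the class; less far the less uphill that next step is.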